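Bonds to make and break in `c1c[n:3][c:5]([N:6]=[N+:1]=[N-:2])cc1C1CC1>>c1c[n:3]2[n:2][n:1][n:6][c:5]2cc1C1CC1`: N3-N2 forms, and nothing breaks outright. That new bond joins the ring nitrogen N3 to the terminal azide nitrogen N2. The step drawn here, read from left to right, is an azide-tetrazole ring closure.

Reading the left side for myself: a six-membered ring holding one nitrogen, N3, with the azide chain on the neighbouring carbon C5. The chain runs from C5 to N6, on to N1 and out to N2, with a formal plus charge on N1 and a formal minus charge on N2. A cyclopropyl group stands on the ring carbon two atoms along from C5, and none of its atoms carries a label here. Now the right side: the chain has become part of a second ring, five-membered and fused to the six-membered one, and the formal charges are gone. The atoms of the new ring are N3, N2, N1, N6 and C5. N3 and C5 belong to both rings.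

Note on terms for later: by bond order is meant the Wiberg bond order in the IAO basis, by charge the IAO charge. Two bonds besides N3-N2 change their bond order in the calculation: the order of C5-N6 goes up, and the order of N1-N2 goes down. Three bonds to keep an eye on, then.

Open questions for these notes. Where on the path does the transition state lie? How high is it? What does N3-N2 look like there? Does the path run in one stage or several?

On to the path itself, starting from the reactant end. Energies need a convention: energies are given in electronic energy at B3LYP-D3(BJ)/def2-SVP in the gas phase, unless something else is named, and a barrier is counted from the minimum at the reactant end of the path. The atoms to watch are N3 and N2, the pair that the new bond joins. 2% into the stretch of the path in which the bonds change, the electronic energy at B3LYP-D3(BJ)/def2-SVP in the gas phase stands at 14.1 kcal/mol above the minimum at the reactant end of the path; N3-N2 is 2.45 Å long (bond order 0.09).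

Now the top of the path. Where along the stretch does the highest point sit? The transition state comes at 48% of the stretch of the path in which the bonds change. Judged by how far the bond changes have come, the transition state is early. How high is that point? The climb comes out as a barrier of 20.5 kcal/mol in electronic energy above the minimum at the reactant end of the path at B3LYP-D3(BJ)/def2-SVP in the gas phase, next to a barrier of 20.0 kcal/mol in electronic energy above the minimum at the reactant end of the path at ωB97M-V/def2-TZVP//B3LYP-D3(BJ)/def2-SVP in the gas phase.

What about N3-N2 at the top? 48% into the stretch of the path in which the bonds change, the electronic energy at B3LYP-D3(BJ)/def2-SVP in the gas phase stands at 20.5 kcal/mol above the minimum at the reactant end of the path; N3-N2 is 1.98 Å long (bond order 0.45).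

And the number of stages? The path runs in one stage.

Where does N3-N2 reach the halfway mark of its change? N3-N2 is half changed at 60% of the stretch of the path in which the bonds change.

The final point to read lies at the far edge of the stretch. The bond to look at there is N3-N2 once more, as a side of the new ring. 99% into the stretch of the path in which the bonds change, the electronic energy at B3LYP-D3(BJ)/def2-SVP in the gas phase stands at 5.2 kcal/mol above the minimum at the reactant end of the path; N3-N2 is 1.42 Å long (bond order 1.10). The point at 99% of that stretch is not the path's end: its energy stands 3.6 kcal/mol above the minimum at the product end of the path. The calculation gives a reaction energy of 1.6 kcal/mol in electronic energy between the minima at the two ends of the path at B3LYP-D3(BJ)/def2-SVP in the gas phase. This step's reaction energy is better taken from ωB97M-V/def2-TZVP, which on the same geometries gives -4.0 kcal/mol. In electronic energy the step is therefore downhill, not uphill.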